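`CC(=O)OCc1cc[c:4]([N:1]=[N+:3]=[N-:2])[n:6]c1`

An azide group sits on C4 of a pyridine ring, and the ring nitrogen N6 is bonded directly to C4: `CC(=O)OCc1cc[c:4]([N:1]=[N+:3]=[N-:2])[n:6]c1>>CC(=O)OCc1cc[c:4]2[n:1][n:3][n:2][n:6]2c1`.

As drawn, from left to right, this step is an azide-tetrazole ring closure.

What are the two molecules? The reactant is a pyridine with two substituents: the azide chain N1, N3, N2 on C4, and an acetoxymethyl group on the ring carbon para to C4. The product is a bicycle, with a five-membered ring of C4, N1, N3, N2 and N6 fused to the six-membered ring at the C4-N6 bond.

What does each reacting atom carry in the reactant? N1 is bonded to C4, N3 is the middle atom of the chain with a formal positive charge, and the terminal N2 has a formal negative charge. N6 has two ring neighbours, C4 and a carbon that bears hydrogen.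

Which bonds change? One bond forms, N6-N2, and none breaks. C4-N1, drawn single in the reactant, gains double-bond character. N3-N2, drawn double in the reactant, is a ring bond of the product.

The level is B3LYP-D3(BJ)/def2-SVP throughout, and the kind of energy is electronic; every structure stays as optimised in the gas phase; a solvent model changes the energy alone; a barrier is counted from the reactant at its lowest located minimum. The barrier of this step is 20.6 kcal/mol in the gas phase, 19.2 kcal/mol in a conductor-like polarizable continuum model of acetonitrile; that makes a shift of -1.4 kcal/mol. In the class as counted, 414 steps, the shift of the barrier has -1.2 kcal/mol as its median and -1.8 kcal/mol to -0.5 kcal/mol as the span of eight in ten; this step is one of the counted; it lies within that span. With a further step of the class in view, take 1.2 kcal/mol off the value in the gas phase, and the result estimates that step's barrier in the conductor-like model of acetonitrile; the margin on that is 0.7 kcal/mol (so far does the span reach from its median); the margin takes up the spread of the shift: how near a continuum model comes to a real solvent is another matter; the margin of this class is larger than half of its median shift (0.7 kcal/mol against 1.2 kcal/mol): in eight of ten counted steps the barrier shifts the same way, by -1.8 kcal/mol at one end and -0.5 kcal/mol at the other. On the present step 20.6 kcal/mol less 1.2 kcal/mol comes out at 19.4 kcal/mol; the calculation in the conductor-like model of acetonitrile gives 19.2 kcal/mol, and that leaves 0.2 kcal/mol, inside the margin; without the 1.2 kcal/mol of the rule the gap is 1.4 kcal/mol.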